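Start with what you can read off the drawing. The diazo carbon carries an ethyl and a methyl group, and the alkyne has a difluoromethyl group at one end and a hydrogen at the other. Here is the step with its labels: `CC[C:4](C)=[N+:1]=[N-:2].FC(F)[C:3]#[CH:7]>>CC[C@:4]1(C)[N:1]=[N:2][CH:7]=[C:3]1C(F)F`. You can see that C4 bears the ethyl and methyl groups, C3 bears the difluoromethyl group, and C7 bears the hydrogen. Which bonds must form? C4-C3 and N2-C7 form, C4-N1 drops to a single bond, and C3-C7 drops from a triple to a double bond. The product holds a ring of five atoms: C4, N1, N2, C7 and C3.

The step drawn here, read from left to right, is a 1,3-dipolar cycloaddition of a diazo compound to an alkyne.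

What barrier would you expect from these structures alone? The forecaster reasoned that the difluoromethyl group should lower the empty orbital of the alkyne. The two alkyl groups on C4 should raise the filled orbital of the diazo compound, and they should also get in the way at C4. The alkyne was thought to be a relatively poor partner. The forecaster expected a barrier between those of a very activated pair and an unactivated one.

And the energy of the whole step? The forecaster reasoned that turning a triple bond and a diazo unit into new sigma bonds should make the step strongly exothermic. It reasoned that the quaternary carbon C4 should temper that release.

Now the calculation. The setting, unless another is named: electronic energy, ωB97M-V/def2-TZVP//B3LYP-D3(BJ)/def2-SVP, the gas phase, with a barrier measured from the separated molecules. How high is the saddle point? You get a barrier of 7.9 kcal/mol at ωB97M-V/def2-TZVP//B3LYP-D3(BJ)/def2-SVP in the gas phase, in electronic energy, above the separated molecules. The blind forecast of 14.0 kcal/mol for the barrier in electronic energy above the separated molecules at ωB97M-V/def2-TZVP//B3LYP-D3(BJ)/def2-SVP in the gas phase was 6.1 kcal/mol too high.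

From where do you count? Two partners can be counted from apart or from the complex they form. Start from the complex and you read a barrier of 12.7 kcal/mol at ωB97M-V/def2-TZVP//B3LYP-D3(BJ)/def2-SVP in the gas phase, in electronic energy, above the complex of the two partners. And how far apart do the two zeros lie? For the geometry's own method, counted from the complex of the two partners the barrier in electronic energy at B3LYP-D3(BJ)/def2-SVP in the gas phase is 7.6 kcal/mol higher than counted from the separated molecules. One caution: in a basis of this size each partner borrows the other's basis functions once the two are close, which lowers the complex and the transition state by a few kcal/mol against the separated molecules (basis-set superposition).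

Now hold the structures fixed and change the method. Level after level on the same structures (the saddle point and the minima on both sides, from B3LYP-D3(BJ)/def2-SVP), the barrier in electronic energy above the separated molecules in the gas phase reads 3.6 kcal/mol at B3LYP-D3(BJ)/def2-SVP, 9.3 kcal/mol at M06-2X/def2-TZVP, 3.2 kcal/mol at PBE0-D3(BJ)/def2-SVP, 7.9 kcal/mol at ωB97X-D/6-311+G(d,p) and 7.9 kcal/mol at ωB97M-V/def2-TZVP. Take the shifts one at a time. Set against B3LYP-D3(BJ)/def2-SVP, M06-2X/def2-TZVP//B3LYP-D3(BJ)/def2-SVP raises the barrier, counted from the separated molecules, by 5.7 kcal/mol; both barriers are in electronic energy in the gas phase. Next, set against B3LYP-D3(BJ)/def2-SVP, ωB97X-D/6-311+G(d,p)//B3LYP-D3(BJ)/def2-SVP raises the barrier, counted from the separated molecules, by 4.3 kcal/mol; both barriers are in electronic energy in the gas phase. Finally, set against B3LYP-D3(BJ)/def2-SVP, PBE0-D3(BJ)/def2-SVP//B3LYP-D3(BJ)/def2-SVP moves the barrier, counted from the separated molecules, by 0.4 kcal/mol: the two values count as about the same; both barriers are in electronic energy in the gas phase.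

What happens once a continuum surrounds the molecules? Going from the gas phase to a conductor-like polarizable continuum model of acetonitrile at B3LYP-D3(BJ)/def2-SVP, in electronic energy, raises the barrier, counted from the separated molecules, by 1.8 kcal/mol. With a second model, going from the gas phase to the SMD (solvation model based on density) continuum model of acetonitrile at B3LYP-D3(BJ)/def2-SVP, in electronic energy, raises the barrier, counted from the separated molecules, by 1.7 kcal/mol. Now try the other solvent. Going from the gas phase to a conductor-like polarizable continuum model of toluene at B3LYP-D3(BJ)/def2-SVP, in electronic energy, moves the barrier, counted from the separated molecules, by 1.0 kcal/mol: the two values count as about the same. Its second model completes the set: going from the gas phase to the SMD (solvation model based on density) continuum model of toluene at B3LYP-D3(BJ)/def2-SVP, in electronic energy, raises the barrier, counted from the separated molecules, by 1.2 kcal/mol.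

Where does the step lead? Look at the other end of the path. The blind forecast of -52.0 kcal/mol for the reaction energy in electronic energy between the separate, relaxed molecules of the two sides at ωB97M-V/def2-TZVP//B3LYP-D3(BJ)/def2-SVP in the gas phase was 12.8 kcal/mol too high. The step has a reaction energy of -64.8 kcal/mol at ωB97M-V/def2-TZVP//B3LYP-D3(BJ)/def2-SVP in the gas phase, in electronic energy, between the separate, relaxed molecules of the two sides. The path has a reaction energy of -59.4 kcal/mol at ωB97M-V/def2-TZVP//B3LYP-D3(BJ)/def2-SVP in the gas phase, in electronic energy, between the minima at the two ends of the path. The calculation gives a reaction energy of -54.2 kcal/mol at B3LYP-D3(BJ)/def2-SVP in the gas phase, in electronic energy, between the minima at the two ends of the path.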